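We start with the bonds that have to be made and broken, and here is the drawing: `C/[N:7]=[CH:8]/[CH-:5][N+:3]#[C:9]c1ccccc1>>C[n:7]1[cH:8][cH:5][n:3][c:9]1-c1ccccc1`. C9-N7 is the bond to make, and the drawing breaks none. C9 is triply bonded to N3 and carries the phenyl ring. N7 carries the methyl group and is drawn double to C8. N3 bears the formal positive charge and C5 the formal negative one, and C5 links N3 to C8. On the right, N7, C8, C5, N3 and C9 make a five-membered ring, and the formal charges are gone. C8-N7 drops to a single bond and C5-C8 gains double-bond character. C9-N3, triple on the left, ends inside the ring.

As drawn, from left to right, this step is a ring closure of a C-imidoyl nitrile ylide to an imidazole.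

Now the questions for the board. How high is the climb to the saddle point? What reaction energy goes with the step? How far do those two numbers differ from level to level?

We optimise the saddle point and the minima on both sides at B3LYP-D3(BJ)/def2-SVP, and every other level here is a single point on those geometries. On the board, then, here the level is B3LYP-D3(BJ)/def2-SVP in the gas phase, energies are told in electronic energy and a barrier is measured from the reactant at its lowest located minimum, save where something else is named. The step has a 2.0 kcal/mol barrier at B3LYP-D3(BJ)/def2-SVP in the gas phase, in electronic energy, above the reactant at its lowest located minimum. With it goes a -58.1 kcal/mol reaction energy at B3LYP-D3(BJ)/def2-SVP in the gas phase, in electronic energy, between the reactant and the product, each at its lowest located minimum.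

We hold the functional now and exchange the basis set. This single point returns a 2.3 kcal/mol barrier at B3LYP-D3(BJ)/6-31G(d)//B3LYP-D3(BJ)/def2-SVP in the gas phase, in electronic energy, above the reactant at its lowest located minimum. For the whole step we write down a -58.0 kcal/mol reaction energy at B3LYP-D3(BJ)/6-31G(d)//B3LYP-D3(BJ)/def2-SVP in the gas phase, in electronic energy, between the reactant and the product, each at its lowest located minimum. From B3LYP-D3(BJ)/def2-SVP to B3LYP-D3(BJ)/6-31G(d)//B3LYP-D3(BJ)/def2-SVP the barrier, counted from the reactant at its lowest located minimum, moves by 0.3 kcal/mol: the two values count as about the same; both barriers are in electronic energy in the gas phase.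

We turn to a different functional, and the basis set differs too. The saddle point here carries a 2.2 kcal/mol barrier at M06-2X/6-311+G(d,p)//B3LYP-D3(BJ)/def2-SVP in the gas phase, in electronic energy, above the reactant at its lowest located minimum. The step comes out with a -65.1 kcal/mol reaction energy at M06-2X/6-311+G(d,p)//B3LYP-D3(BJ)/def2-SVP in the gas phase, in electronic energy, between the reactant and the product, each at its lowest located minimum. From B3LYP-D3(BJ)/def2-SVP to M06-2X/6-311+G(d,p)//B3LYP-D3(BJ)/def2-SVP the barrier, counted from the reactant at its lowest located minimum, moves by 0.2 kcal/mol: the two values count as about the same; both barriers are in electronic energy in the gas phase.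

A third functional, with a basis set of its own, brings a 1.6 kcal/mol barrier at PBE0-D3(BJ)/def2-TZVP//B3LYP-D3(BJ)/def2-SVP in the gas phase, in electronic energy, above the reactant at its lowest located minimum. Its partner for the whole step is a -63.7 kcal/mol reaction energy at PBE0-D3(BJ)/def2-TZVP//B3LYP-D3(BJ)/def2-SVP in the gas phase, in electronic energy, between the reactant and the product, each at its lowest located minimum. From B3LYP-D3(BJ)/def2-SVP to PBE0-D3(BJ)/def2-TZVP//B3LYP-D3(BJ)/def2-SVP the barrier, counted from the reactant at its lowest located minimum, moves by 0.4 kcal/mol: the two values count as about the same; both barriers are in electronic energy in the gas phase.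

Two levels remain, and they share one functional under two basis sets. The first of them has a 2.7 kcal/mol barrier at ωB97X-D/6-311+G(d,p)//B3LYP-D3(BJ)/def2-SVP in the gas phase, in electronic energy, above the reactant at its lowest located minimum. Beside it we write a -65.1 kcal/mol reaction energy at ωB97X-D/6-311+G(d,p)//B3LYP-D3(BJ)/def2-SVP in the gas phase, in electronic energy, between the reactant and the product, each at its lowest located minimum. From B3LYP-D3(BJ)/def2-SVP to ωB97X-D/6-311+G(d,p)//B3LYP-D3(BJ)/def2-SVP the barrier, counted from the reactant at its lowest located minimum, moves by 0.7 kcal/mol: the two values count as about the same; both barriers are in electronic energy in the gas phase.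

The second of them has a 2.5 kcal/mol barrier at ωB97X-D/def2-SVP//B3LYP-D3(BJ)/def2-SVP in the gas phase, in electronic energy, above the reactant at its lowest located minimum. Its entry for the whole step is a -67.2 kcal/mol reaction energy at ωB97X-D/def2-SVP//B3LYP-D3(BJ)/def2-SVP in the gas phase, in electronic energy, between the reactant and the product, each at its lowest located minimum. From B3LYP-D3(BJ)/def2-SVP to ωB97X-D/def2-SVP//B3LYP-D3(BJ)/def2-SVP the barrier, counted from the reactant at its lowest located minimum, moves by 0.5 kcal/mol: the two values count as about the same; both barriers are in electronic energy in the gas phase.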